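Let us start at the board with the reactant, `[H]/N=C(\N)[CH:3]([C-:9]=[NH2+:2])[C:8](=C)O`. C3 is a carbon bearing one hydrogen and three carbon groups. One is the amidine carbon, with its imine nitrogen and its amino group. One is C8, which carries a hydroxyl group and a terminal methylene. The third is C9, drawn with a negative formal charge and doubly bonded to N2, which bears two hydrogens and the positive formal charge.

Now the product, `[H]/N=C(N)/[CH:3]=[C:9](\[C:8](=C)O)[NH2:2]`. C8, with its hydroxyl and methylene still attached, has left C3 and sits on C9. We read the changes bond by bond. C8-C9 forms. C8-C3 breaks. C9-C3 rises to a double bond. C9-N2 drops to a single bond, and both formal charges are gone. The whole enol group shifts from one carbon to its neighbour.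

At the saddle point C3, C8 and C9 make a three-membered ring, while N2 stands outside it on C9.

The saddle point and the minima on both sides of it are optimised at B3LYP-D3(BJ)/def2-SVP, and every other level is a single point on those geometries. How high is the barrier for this shift at the geometry's own level? What do the two other levels give for the same saddle point? And what does each give for the reaction energy?

A convention before any energy goes on the board: energies are given in electronic energy at B3LYP-D3(BJ)/def2-SVP in the gas phase, unless something else is named, and a barrier is counted from the minimum at the reactant end of the path.

For the climb to the ring, on the geometries optimised at B3LYP-D3(BJ)/def2-SVP, the saddle point's and those of the minima on both sides, the barrier in electronic energy above the minimum at the reactant end of the path in the gas phase comes to 46.2 kcal/mol at B3LYP-D3(BJ)/def2-SVP, 43.5 kcal/mol at M06-2X/def2-TZVP and 45.8 kcal/mol at ωB97M-V/def2-TZVP.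

Next we turn to the two ends of the path. At the geometry's own level the calculation finds a reaction energy in electronic energy between the minima at the two ends of the path at B3LYP-D3(BJ)/def2-SVP in the gas phase that comes to -28.1 kcal/mol. The second single point yields a reaction energy in electronic energy between the minima at the two ends of the path at M06-2X/def2-TZVP//B3LYP-D3(BJ)/def2-SVP in the gas phase that comes to -29.8 kcal/mol. The third has a reaction energy in electronic energy between the minima at the two ends of the path at ωB97M-V/def2-TZVP//B3LYP-D3(BJ)/def2-SVP in the gas phase that comes to -27.3 kcal/mol.

Now the shifts in the barrier against the geometry's own level, in that order of levels. In electronic energy in the gas phase, the change from B3LYP-D3(BJ)/def2-SVP to M06-2X/def2-TZVP//B3LYP-D3(BJ)/def2-SVP lowers the barrier, counted from the minimum at the reactant end of the path, by 2.8 kcal/mol. In electronic energy in the gas phase, the change from B3LYP-D3(BJ)/def2-SVP to ωB97M-V/def2-TZVP//B3LYP-D3(BJ)/def2-SVP moves the barrier, counted from the minimum at the reactant end of the path, by 0.4 kcal/mol, which counts as about the same.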